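`C[N+:5](C)([C@@H:1](C1OCCO1)[CH:2]=[CH2:4])[O-:6]`

Let's start at the board with what is drawn around the reacting atoms. N5 is a positively charged nitrogen: it carries two methyl groups, the negatively charged oxide oxygen O6, and C1. Besides N5, C1 holds a hydrogen, C2 and the acetal carbon of a dioxolane ring. C2 is joined by a double bond to C4, a terminal methylene end. We write the whole step out: `C[N+:5](C)([C@@H:1](C1OCCO1)[CH:2]=[CH2:4])[O-:6]>>C[N:5](C)[O:6][CH2:4]/[CH:2]=[CH:1]\C1OCCO1`. The step drawn here, read from left to right, is a [2,3]-Meisenheimer rearrangement of an allylic amine oxide. Reading across, C1-N5 breaks and C4-O6 forms, while C2-C1 rises to a double bond and C4-C2 drops to a single bond. The alkene of the product is drawn cis.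

How high should the climb be? The forecaster reasoned that the acetal neighbour on C1 would weaken the C1-N5 bond slightly. It reasoned that the unsubstituted C4 would be ideal for the new carbon-oxygen bond. The forecaster expected the cis alkene to add to the barrier. And where should the step end? The forecaster argued that a charge-separated amine oxide would become a neutral product with a normal nitrogen-oxygen single bond. It reasoned that the gas phase would stabilise the dipolar reactant poorly, so the step should run downhill.

For the numbers, energies are given in electronic energy at ωB97M-V/def2-TZVP//B3LYP-D3(BJ)/def2-SVP in the gas phase and a barrier is counted from the reactant at its lowest located minimum, unless something else is named. For the saddle point of this step, the calculation arrives at a 25.7 kcal/mol barrier at ωB97M-V/def2-TZVP//B3LYP-D3(BJ)/def2-SVP in the gas phase, in electronic energy, above the reactant at its lowest located minimum. The blind forecast of 22.0 kcal/mol for the barrier in electronic energy above the reactant at its lowest located minimum at ωB97M-V/def2-TZVP//B3LYP-D3(BJ)/def2-SVP in the gas phase proved 3.7 kcal/mol too low.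

Where do we count from? So far our zero has been the reactant at its lowest located minimum. The path has a minimum of its own at its reactant end. Counting from that end, we have a 22.1 kcal/mol barrier at ωB97M-V/def2-TZVP//B3LYP-D3(BJ)/def2-SVP in the gas phase, in electronic energy, above the minimum at the reactant end of the path.

Now we keep the geometries and change the level. Side by side, on the geometries optimised at B3LYP-D3(BJ)/def2-SVP, the saddle point's and those of the minima on both sides, the barrier in electronic energy above the reactant at its lowest located minimum in the gas phase comes to 15.0 kcal/mol at B3LYP-D3(BJ)/def2-SVP, 27.1 kcal/mol at M06-2X/6-311+G(d,p), 27.2 kcal/mol at M06-2X/def2-TZVP, 18.4 kcal/mol at PBE0-D3(BJ)/def2-SVP and 25.7 kcal/mol at ωB97M-V/def2-TZVP. We take the shifts from the geometry's own level one at a time. We begin with this one: in electronic energy in the gas phase, the change from B3LYP-D3(BJ)/def2-SVP to PBE0-D3(BJ)/def2-SVP//B3LYP-D3(BJ)/def2-SVP raises the barrier, counted from the reactant at its lowest located minimum, by 3.4 kcal/mol. Next, in electronic energy in the gas phase, the change from B3LYP-D3(BJ)/def2-SVP to M06-2X/6-311+G(d,p)//B3LYP-D3(BJ)/def2-SVP raises the barrier, counted from the reactant at its lowest located minimum, by 12.1 kcal/mol. And then, in electronic energy in the gas phase, the change from B3LYP-D3(BJ)/def2-SVP to M06-2X/def2-TZVP//B3LYP-D3(BJ)/def2-SVP raises the barrier, counted from the reactant at its lowest located minimum, by 12.2 kcal/mol.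

That leaves the place where the step leads. The step has a reaction energy of -11.0 kcal/mol at ωB97M-V/def2-TZVP//B3LYP-D3(BJ)/def2-SVP in the gas phase, in electronic energy, between the reactant and the product, each at its lowest located minimum. The blind forecast of -27.0 kcal/mol for the reaction energy in electronic energy between the reactant and the product, each at its lowest located minimum at ωB97M-V/def2-TZVP//B3LYP-D3(BJ)/def2-SVP in the gas phase proved 16.0 kcal/mol too low. The path shows a reaction energy of -14.7 kcal/mol at ωB97M-V/def2-TZVP//B3LYP-D3(BJ)/def2-SVP in the gas phase, in electronic energy, between the minima at the two ends of the path. We also read a reaction energy of -17.2 kcal/mol at B3LYP-D3(BJ)/def2-SVP in the gas phase, in electronic energy, between the minima at the two ends of the path.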